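`C[S@+:6]([CH2-:5])[CH2:1][CH2:8]c1cccc(Cl)c1`

Bonds to keep track of: H8-C5, H8-C8 and C1-S6, in `C[S@+:6]([CH2-:5])[CH2:1][CH2:8]c1cccc(Cl)c1>>C[S:6][CH3:5].Clc1cccc([CH:8]=[CH2:1])c1`. As drawn, from left to right, this step is an alpha',beta elimination of a free sulfonium ylide over five centres, the ylide carbon taking the beta hydrogen, giving an alkene and a sulfide.

The reactant is one molecule, `C[S@+:6]([CH2-:5])[CH2:1][CH2:8]c1cccc(Cl)c1`. S6 carries the formal plus charge and three carbons: an unlabelled methyl group, C5 and C1. The drawing gives S6 a defined configuration. C5 is a methylene carbon with the formal minus charge, and S6 is its one heavy-atom neighbour. C1 is a methylene carbon in a two-carbon chain, joined to S6 on one side and C8 on the other. C8 is the benzylic carbon: it bears two hydrogens, one of them H8, and an aryl ring with chlorine meta to the chain.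

Now the changes, all in the same step. H8-C5 forms, H8-C8 breaks, C1-S6 breaks, and C8-C1 rises to a double bond. Two molecules come out. In the sulfide `C[S:6][CH3:5]`, C5 now bears the former H8 as a methyl carbon and S6 is neutral, with two methyl groups. In the alkene `Clc1cccc([CH:8]=[CH2:1])c1`, the new double bond joins C8, now with one hydrogen beside the ring, to C1, a terminal methylene.

The two barriers are taken from the reactant at its lowest located minimum; one level serves throughout, B3LYP-D3(BJ)/def2-SVP, for geometries and harmonic frequencies too; free energies are for an ideal gas at 1 atm, 298.15 K; in this class one molecule passes through the saddle point. Three terms lead from the electronic barrier to the free energy of activation: zero-point energy, thermal enthalpy, and minus the temperature times the entropy, each as a change. -1.8 kcal/mol: that is the correction of this step, whose barrier is 9.5 kcal/mol in electronic energy and 7.7 kcal/mol in free energy. 62 steps of the class are counted: their median correction is -1.9 kcal/mol, and four of five run from -2.4 kcal/mol to -1.3 kcal/mol; this step's correction lies inside that range. The class's lesson for a further step: electronic barrier less 1.9 kcal/mol for the barrier in free energy; a margin of 0.6 kcal/mol covered at least four in five counted steps. Here: 7.6 kcal/mol with the median correction, 7.7 kcal/mol by the calculation: 0.1 kcal/mol apart, inside the margin. With the geometries unchanged, a better level, ωB97M-V/def2-TZVP, gives this step an electronic barrier of 17.0 kcal/mol.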